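`C[C@@:7]1(c2ccc(Cl)cc2)[CH2:2][C:6](=O)[O:4]1`

A methyl group and a para-chlorophenyl group sit on C7, a methylene group stands next to it as C2, and a carbonyl group stands next to that as C6, in the step drawn as `C[C@@:7]1(c2ccc(Cl)cc2)[CH2:2][C:6](=O)[O:4]1>>C[C:7](c1ccc(Cl)cc1)=[O:4].O=[C:6]=[CH2:2]`. The step drawn here, read from left to right, is a [2+2] cycloreversion of a beta-lactone to a ketene and a carbonyl compound.

What is the reactant? It is a beta-lactone, a cyclic ester with a four-membered ring made of C7, C2, C6 and O4. C6 is the ester carbon: it is bonded to C2, to the ring oxygen O4 and, by a double bond, to an unlabelled oxygen outside the ring. O4 links C6 to C7. C7 carries no hydrogen and is the one stereocentre of the molecule.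

Which bonds break? Two ring bonds do, and they lie opposite each other in the ring: C2-C7 and O4-C6. Breaking both opens the ring into two separate molecules.

What happens to the other two ring bonds? Each stays in place and gains a bond order. C2-C6 rises to a double bond. C7-O4 rises to a double bond.

What is new on the product side? The four-membered ring is gone, and two open-chain fragments stand in its place. One is the ketone `C[C:7](=[O:4])c1ccc(Cl)cc1`, whose carbonyl carbon C7 now bears only the methyl and chlorophenyl groups besides O4, and so is no longer a stereocentre. The other is the ketene `[CH2:2]=[C:6]=O`, in which C6 bears two double bonds and C2 keeps its two hydrogens. No bond of the chlorophenyl group appears among the changes.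

Counted from the reactant at its lowest located minimum: electronic energies, gas phase, geometries from B3LYP-D3(BJ)/def2-SVP throughout.

This step's barrier reads 47.9 kcal/mol at B3LYP/def2-SVP and 47.0 kcal/mol at B3LYP-D3(BJ)/def2-SVP, a move by -0.9 kcal/mol. In its class, 164 steps computed alike, the same change comes to -0.6 kcal/mol in the median and to between -1.1 kcal/mol and 0.0 kcal/mol in eight of ten: this step lies inside that span. What to allow for on a next step of this class computed alike: 0.6 kcal/mol around the barrier at B3LYP/def2-SVP with the class's median added, as in eight of ten or more of these steps. On this step itself 47.9 kcal/mol with the median added gives 47.3 kcal/mol, 0.3 kcal/mol from the 47.0 kcal/mol at B3LYP-D3(BJ)/def2-SVP: within that allowance; without the median added the miss is 0.9 kcal/mol; this step is itself among the 164 steps counted. With the geometries unchanged, a better level, ωB97M-V/def2-TZVP, gives this step a barrier of 54.0 kcal/mol.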